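`C/[N:7]=[N+:8](\C)[N-:6]C(=O)C(F)(F)F.C[CH:5]=[CH2:3]>>C[N:7]1[N:8](C)[N:6](C(=O)C(F)(F)F)[CH2:3][C@@H:5]1C`

`C/[N:7]=[N+:8](\C)[N-:6]C(=O)C(F)(F)F.C1CC1[CH:5]=[CH2:3]>>C[N:7]1[N:8](C)[N:6](C(=O)C(F)(F)F)[CH2:3][C@@H:5]1C1CC1`

The pair shown is made of two reactions of a single class: from left to right as drawn, a 1,3-dipolar cycloaddition of an azimine to an alkene each time.

Same in both reactions: the azimine on the left-hand side, a chain of three nitrogens, N7, N8 and N6. N7 carries a methyl group and is double-bonded to N8; N8 carries a methyl group and the formal plus charge; N6 carries the formal minus charge and a trifluoroacetyl group. Its partner on the left is a terminal alkene with the double bond C5-C3, and C3 is the methylene end. In the methyl member that alkene is propene; in the cyclopropyl member it is vinylcyclopropane. The right-hand side of each reaction is a single neutral product, a saturated five-membered ring of N7, N8, N6, C3 and C5. New on the right: two bonds, N7-C5 and N6-C3. N7-N8 drops to a single bond, and C5-C3 drops to a single bond. Every pair of atoms bonded on the left is still bonded on the right, and the formal charges on N8 and N6 are gone. The changed group sits directly on C5, an atom whose bonds change: a methyl group in the methyl member, a cyclopropyl ring joined through one of its carbons in the cyclopropyl member. On the left, C5 is the substituted alkene carbon; on the right, it is the ring carbon bonded to N7 and C3.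

Two reaction energies within 1.0 kcal/mol of each other are too close to call; otherwise the more negative one is named as the lower; one definition serves both members: right-hand side less left-hand side, taken between the separate, relaxed molecules of the two sides; the same structures, those optimised in the gas phase, are used in both media; what is compared throughout is the electronic reaction energy at B3LYP-D3(BJ)/def2-SVP.

The reaction energies in the gas phase are -44.8 kcal/mol (the methyl member) and -42.8 kcal/mol (the cyclopropyl member): a difference of 2.0 kcal/mol, and the methyl member lies lower.

The methyl member has a reaction energy of -39.1 kcal/mol in a conductor-like polarizable continuum model of acetonitrile, the cyclopropyl member one of -36.2 kcal/mol; the two differ by 2.9 kcal/mol, with the methyl member the lower.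

Run the cyclopropyl member's reaction forwards and the methyl member's backwards, on paper: the energy of that exchange is the cyclopropyl member's reaction energy less the methyl member's.

On going from the gas phase to the conductor-like model of acetonitrile the reaction energy of the methyl member shifts by +5.7 kcal/mol, the one of the cyclopropyl member by +6.6 kcal/mol; the difference was +2.0 kcal/mol and becomes +2.9 kcal/mol: a change of 0.9 kcal/mol.

For 289 pairs from 214 reactions of the class, a pair's difference changes by a median of 1.0 kcal/mol, against 6.1 kcal/mol for a reaction energy alone, both as sizes; in eight pairs out of ten the change is 1.7 kcal/mol or less; for the 224 pairs that can be ranked in the gas phase, the ranking in the conductor-like model of acetonitrile is the same in 193, reversed in 1 and too close to call in 30; that count includes this pair.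

Looking ahead to the next pair of this class, estimate the difference in the conductor-like model of acetonitrile by the one in the gas phase; eight times out of ten the two lie within 1.7 kcal/mol; of the 224 ranked pairs the ranking survives in 193; for a single reaction energy the median shift is 6.1 kcal/mol, two times the difference's 1.0 kcal/mol or more; the 1.7 kcal/mol reflects how the differences scatter, not how accurate the continuum model is.

Held against that rule, this pair's difference changes by 0.9 kcal/mol, within the rule's 1.7 kcal/mol; and the methyl member keeps the lower reaction energy from the gas phase to the conductor-like model of acetonitrile.

How often such an estimate holds was counted on some computed cases of the class; for further cases it may hold less often.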